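In `C[C@@H:5]([OH:7])[CH2:2][O:1]N>>C[C@H:5]([O:1]N)[CH2:2][OH:7]` the bonds to make are C5-O1 and C2-O7, and the bonds to break are C5-O7 and C2-O1. In this step, as in every member of its class, two carbon-oxygen bonds form and two carbon-oxygen bonds break; the members are steps that start from one molecule, all from two public data sets and recomputed here. In the steps of one class the same bonds change and the same ones share an atom; the members have at most 9 non-hydrogen atoms. The reactant is an open, uncharged chain of three carbons with two oxygens on it. C5 is a secondary carbon: it bears a methyl group, one hydrogen and O7, and it is bonded to C2. O7 is the oxygen of a hydroxyl group. C2 is a methylene carbon bearing O1. O1 has no hydrogen; its second bond goes to the nitrogen of an amino group, which gives an aminooxy group on C2. C5 is the one stereocentre of the molecule. At the saddle point C5, O7, C2 and O1 are the reacting atoms, and they form a ring of four atoms. The product is an isomer of the reactant, in which the new C5-O1 bond places the aminooxy group on the secondary carbon and the new C2-O7 bond gives C2 a hydroxyl group. As drawn, the configuration at C5 is inverted. The two barriers told here count from the minimum at the reactant end of the path; in this class one molecule passes through the saddle point; all at B3LYP-D3(BJ)/def2-SVP in the gas phase, the geometries and harmonic frequencies too. No vibration is ever at rest; what all of them keep at absolute zero is the zero-point energy, and its change enters the barrier. The electronic barrier of this step, 83.0 kcal/mol, becomes 79.6 kcal/mol with zero-point energy: the correction amounts to -3.4 kcal/mol. Over 127 counted steps of the class: a median correction of -3.4 kcal/mol, -4.2 kcal/mol to -2.8 kcal/mol for four in five; this step's correction lies inside that range. Taking 3.4 kcal/mol off the electronic barrier of each of these steps gave the one with zero-point energy to within 0.8 kcal/mol in at least four cases in five: the margin to keep. Here: 79.6 kcal/mol with the median correction, 79.6 kcal/mol by the calculation: 0.0 kcal/mol apart, inside the margin.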